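Student: If I know the median barrier of a class of reactions, how far can I use it for one reaction that belongs to that class?

Tutor: That is the right question to ask: how far can a class's median stand in for one of its members? A median is a statistic of a group, and what it is worth for a single reaction is seen by trying it. Let us try it on one reaction, starting from the drawings.

The reactant is `CC(C)[c:6]1[cH:5][c:3](O)[n:4][nH:9]1`. It is a ring of five atoms, C6, C5, C3, N4 and N9, with an isopropyl group on C6 and a hydroxyl group on C3. In the product, `CC(C)[C:6]12[N:4]([C:3](O)=[CH:5]1)[NH:9]2`, C6 is bonded to N4 as well. Written out in full, the change is `CC(C)[c:6]1[cH:5][c:3](O)[n:4][nH:9]1>>CC(C)[C:6]12[N:4]([C:3](O)=[CH:5]1)[NH:9]2`. The new bond C6-N4 forms across the ring, and with it C6, N4 and N9 become a ring of three atoms, while C6, C5, C3 and N4 become a ring of four. Nothing in the drawing is cut. One bond forms, and that is the bond to watch.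

Now to the group this reaction is filed under. What makes these reactions one class: C6-N4 forms, and C6-C5 and N9-C6 and C3-C5 and C3-N4 change their bond order; one reactant molecule; the RGD1 data set, computed anew at B3LYP-D3(BJ)/def2-SVP. Nothing else is shared by rule. The numbers of the class are counted over the 43 reactions of this class from the RGD1 data set that we have computed anew, each with a path of our own that joins its two ends.

Begin with geometry. How close have C6 and N4 come at the saddle point? Among the transition states counted, the calculations give a median C6-N4 length of 1.88 Å at the transition states of the class, next to a 90th-percentile C6-N4 length of 1.91 Å. What does that say for our case when its own value is kept out? Here the class card's estimate of 1.88 Å for C6-N4 at the transition state, made without this reaction, came out exactly right. The optimised saddle point of this reaction itself has a C6-N4 distance of 1.88 Å at the transition state. On where that point lies along the path, this is an early transition state.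

Only now the energies, and one convention beforehand: barriers are counted from the minimum at the reactant end of the path; unless something else is named they are given in electronic energy, in the gas phase, at ωB97M-V/def2-TZVP//B3LYP-D3(BJ)/def2-SVP. The anchor is a median barrier of the class of 95.5 kcal/mol in electronic energy above the minimum at the reactant end of the path. Toward the upper end of the spread stands a 90th-percentile barrier of the class of 104.3 kcal/mol. For the other end of the paths the count gives a median reaction energy of the class of 72.7 kcal/mol in electronic energy.

How good is a median as a stand-in? This can be tested inside the group, by hiding one barrier and reading the median of the rest. That test yields a mean absolute error of 6.6 kcal/mol for the card's own estimate of the barrier in electronic energy (the median of the other members), each member left out in turn. Counted another way, for 23% of the members the left-out estimate lies within two kcal/mol of the calculated barrier.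

And for our reaction? Treated in the same manner, the class card's estimate of 95.5 kcal/mol for the barrier in electronic energy above the minimum at the reactant end of the path at ωB97M-V/def2-TZVP//B3LYP-D3(BJ)/def2-SVP in the gas phase, made without this reaction, came out 0.1 kcal/mol too high. Remember what kind of number that is: a statistic borrowed from neighbours, and no calculation of this molecule.

The reaction's own numbers come from its own path. Between its two ends the calculation finds a reaction energy of 75.1 kcal/mol in electronic energy between the minima at the two ends of the path at ωB97M-V/def2-TZVP//B3LYP-D3(BJ)/def2-SVP in the gas phase. The climb to the saddle point comes out as a 95.4 kcal/mol barrier in electronic energy above the minimum at the reactant end of the path at ωB97M-V/def2-TZVP//B3LYP-D3(BJ)/def2-SVP in the gas phase.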